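Start with the groups on and next to the reacting atoms, which you can read straight off the drawing: `O=[C:1]1[CH2:4]/[C:2](=C\c2ccncc2)[O:9]1>>O=[C:1]=[CH2:4].C(c1ccncc1)=[C:2]=[O:9]`. As drawn, from left to right, this step is a [2+2] cycloreversion of a 4-alkylidene beta-lactone to two ketenes.

What do you see in the reactant? You see a four-membered ring, and going round it you meet C1, C4, C2 and O9. C1 is the carbonyl carbon of the lactone: it bears an oxygen outside the ring by a double bond, and its ring neighbours are O9 and C4. C4 is a methylene group, with two hydrogens beside its two ring bonds. O9 is the ring oxygen, and it links C1 to C2. C2 carries the alkylidene: a double bond out of the ring to a carbon with one hydrogen. That carbon bears a pyridine ring, attached at the position para to the ring nitrogen. What sits on the C1 and C4 side? Only the carbonyl oxygen and the two hydrogens. The pyridine ring stands next to C2, one carbon away. As drawn, every atom is neutral.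

Which bonds change? Two ring bonds break, C4-C2 and C1-O9, and these two share no atom. The two remaining ring bonds are C4-C1 and O9-C2. C4-C1 rises to a double bond. O9-C2 rises to a double bond as well.

What do you have on the right of the arrow? The ring is gone, and two molecules stand in its place. One is the parent ketene `[CH2:4]=[C:1]=O`, in which C1 keeps its carbonyl oxygen and C4 is a methylene end. The other is `[O:9]=[C:2]=Cc1ccncc1`, a ketene in which C2 bears O9 and the alkylidene carbon by double bonds, with the pyridine ring on that carbon.

Both barriers count from the reactant at its lowest located minimum, at B3LYP-D3(BJ)/def2-SVP, with geometries and harmonic frequencies of that level, as an ideal gas at 298.15 K and 1 atm; in this class one molecule passes through the saddle point. The Gibbs free energy of activation is the electronic barrier plus the changes in zero-point energy and thermal enthalpy, plus the entropy term, which is minus the temperature times the change in entropy. This reaction's barrier: 47.5 kcal/mol in electronic energy, 44.4 kcal/mol in free energy; the correction is -3.1 kcal/mol. By itself the entropy term is -0.6 kcal/mol: on one molecule's way to the saddle point, translation and nearly all rotation stay as they were. Four in five of 55 counted reactions of the class show a correction from -3.7 kcal/mol to -2.8 kcal/mol, median -3.2 kcal/mol; here it lies inside that range. What to try on a further reaction of the class: take off 3.2 kcal/mol, allow a margin of 0.5 kcal/mol; at least four cases in five stayed inside that. For this reaction the median correction gives 44.3 kcal/mol, the computed barrier 44.4 kcal/mol: a gap of 0.1 kcal/mol, inside the margin.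

How often such an estimate holds was counted on some computed cases of the class; for further cases it may hold less often.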